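`CCC(=O)[C:7]1=[C:5](c2ccccc2)[CH2:8][C:6](=[O:2])[CH2:4]1>>CCC(=O)[C:7]([C:5](c1ccccc1)=[CH2:8])=[CH2:4].[C-:6]#[O+:2]`

`O=C[C:7]1=[C:5](c2ccccc2)[CH2:8][C:6](=[O:2])[CH2:4]1>>O=C[C:7]([C:5](c1ccccc1)=[CH2:8])=[CH2:4].[C-:6]#[O+:2]`

As drawn, from left to right, either reaction is a cheletropic loss of carbon monoxide from a cyclic ketone to a diene.

The propanoyl member and the formyl member share one frame: each reactant is a five-membered cyclic ketone with one double bond in the ring and a phenyl group on that double bond. Around the ring, the carbonyl carbon C6, which carries O2, is bonded to the methylene carbons C4 and C8; C4 is bonded to C7, C8 is bonded to C5, and C7 and C5 are the two ends of the ring double bond. The phenyl group stands on C5. In both members, C8-C6 and C4-C6 break. C8-C5 rises to a double bond, C7-C4 rises to a double bond, and C5-C7 drops to a single bond. C6-O2 is drawn as a double bond in the ketone and as a triple bond on the product side.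

The one group that differs stands on C7: a propanoyl group in the propanoyl member, a formyl group in the formyl member. It is attached through its own carbonyl carbon, and that attachment stays intact. C7 is an end of neither breaking bond; it is the neighbour of C4, which loses its bond to C6. The products of each reaction are carbon monoxide, made up of C6 and O2, and an open-chain diene with C4 and C8 as its methylene ends.

All barriers here come from one level, B3LYP-D3(BJ)/def2-SVP, in the gas phase; for either member a barrier is the height above the reactant at its lowest located minimum; both kinds of energy are computed on one set of geometries, optimised at B3LYP-D3(BJ)/def2-SVP, with the harmonic frequencies from there; two barriers that lie 1.0 kcal/mol or less apart count as too close to call; a free energy here means 298.15 K and an ideal gas at 1 atm for every molecule.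

The propanoyl member's barrier stands at 53.5 kcal/mol and the formyl member's at 55.0 kcal/mol in electronic energy: the two lie 1.5 kcal/mol apart, and the propanoyl member has the lower barrier.

In free energy one finds a barrier of 51.4 kcal/mol for the propanoyl member and of 52.0 kcal/mol for the formyl member, a gap of 0.6 kcal/mol: too close to call.

Going from electronic energy to free energy, the barrier of the propanoyl member moves by -2.1 kcal/mol, that of the formyl member by -3.0 kcal/mol; with its sign, as the formyl member's barrier less the propanoyl member's, the gap reads +1.5 kcal/mol and then +0.6 kcal/mol: a move of 0.9 kcal/mol.

With 320 pairs of 264 reactions of this class counted, a barrier's move has a median size of 3.0 kcal/mol, a gap's move one of 0.3 kcal/mol, and eight of ten gaps move by no more than 0.8 kcal/mol; where the gap is called in electronic energy, in 131 pairs, the order holds in free energy in 111, turns in none and is too close to call in 20; this pair is among those counted.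

Turning to a further pair of the class, carry the gap over from electronic energy to free energy unchanged and allow 0.8 kcal/mol, which covers eight cases of ten; against a gap's 0.3 kcal/mol, a barrier's own median move is 3.0 kcal/mol: twice as much or more; these numbers are on the change of the kind of energy alone, not on how true the harmonic treatment is.

This pair's own move of the gap, 0.9 kcal/mol, lies beyond the 0.8 kcal/mol that covers eight cases of ten; the pair's order, called in electronic energy, comes too close to call in free energy.

How often such an estimate holds was counted on some computed cases of the class; for further cases it may hold less often.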